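For the step `COC(=O)[N-:9]/[N+:7](C)=[N:1]/C.COC(=O)[CH:5]=[CH2:4]>>COC(=O)[N:9]1[N:7](C)[N:1](C)[CH2:4][C@@H:5]1C(=O)OC`, which bonds change, what is its barrier in two kinds of calculation, and what allowance does its class give for a next step?

The step drawn here, read from left to right, is a 1,3-dipolar cycloaddition of an azimine to an alkene.

Two bonds have to be made, N1-C4 and N9-C5. N1-N7 drops to a single bond, and C4-C5 drops to a single bond; each pair of atoms stays bonded, and nothing is broken outright.

The azimine is an open chain of three nitrogen atoms. N7, the central atom, carries a methyl group and the formal positive charge, and it is joined to N1 by a double bond and to N9 by a single bond. N1, one end of the chain, bears a methyl group. N9, the other end, carries the formal negative charge and a methoxycarbonyl group, whose carbonyl carbon is bonded directly to N9.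

The alkene is methyl acrylate. C4 is its methylene end, and C5 bears one hydrogen and the methyl ester group. As drawn, the methyl-bearing end of the chain, N1, is joined to the methylene end, C4, and the acylated end, N9, to the ester-bearing carbon, C5.

The product holds a new saturated five-membered ring of three nitrogen atoms and two carbon atoms, and its three nitrogen atoms are formally neutral. C4 is now a ring methylene group, and C5 is a stereocentre, drawn as one configuration, that keeps its hydrogen and its ester group.

The geometries come from B3LYP-D3(BJ)/def2-SVP; the barriers, electronic energies in the gas phase, count from the complex of the two partners. The two molecules first bind to a complex that lies 13.4 kcal/mol below them at B3LYP-D3(BJ)/def2-SVP; the saddle point lies above that complex and 1.7 kcal/mol below the separated molecules: hence the barriers here count from the complex. One caution: in a basis of this size each partner borrows the other's basis functions once the two are close, which lowers the complex and the transition state by a few kcal/mol against the separated molecules (basis-set superposition). The barrier of this step: 11.7 kcal/mol at B3LYP-D3(BJ)/def2-SVP; 16.4 kcal/mol at ωB97M-V/def2-TZVP; the move, +4.7 kcal/mol. The class's own record, 186 steps computed alike: a median move of +4.7 kcal/mol, eight of ten from +2.8 kcal/mol to +6.3 kcal/mol: this step lies inside that span. The barrier at B3LYP-D3(BJ)/def2-SVP with the class's median added came within 1.9 kcal/mol of the barrier at ωB97M-V/def2-TZVP in eight of ten or more of these steps: allow for as much on a next step of the class. For this step the sum is 16.4 kcal/mol and the barrier at ωB97M-V/def2-TZVP 16.4 kcal/mol: 0.0 kcal/mol apart, within the allowance; with nothing added the two barriers lie 4.7 kcal/mol apart; this step is itself among the 186 steps counted.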